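`CO[C:9](=O)[C@:5]1(C)[CH:1]=[CH:8][CH:4]=[C:2]1OC(C)=O`

A methyl group and an ester group share C5, and an acetoxy group stands on the neighbouring C2, in the reactant of `CO[C:9](=O)[C@:5]1(C)[CH:1]=[CH:8][CH:4]=[C:2]1OC(C)=O>>CO[C:9](=O)[C@:2]1(OC(C)=O)[C:5](C)=[CH:1][CH:8]=[CH:4]1`. The ring holds five carbons: C5, C1, C8, C4 and C2. C2-C4 and C8-C1 are drawn as double bonds, and C9 is the carbon of the ester group, bonded to C5. In the product the ester group stands on C2, beside the acetoxy group, and the methyl group remains on C5. C9-C5 breaks and C9-C2 forms. C5-C1 rises to a double bond and C4-C8 rises to a double bond; C2-C4 drops to a single bond and C8-C1 drops to a single bond. The step drawn here, read from left to right, is a [1,5]-sigmatropic shift of an acyl group around a cyclopentadiene ring.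

The saddle point and the minima on both sides were optimised at B3LYP-D3(BJ)/def2-SVP, and every other level here is a single point on those geometries. How high is the barrier for this step? What does each of the other levels do to that number? Unless something else is named, an energy here is an electronic energy at B3LYP-D3(BJ)/def2-SVP in the gas phase and a barrier is counted from the reactant at its lowest located minimum.

Take the single points in turn. Going from B3LYP-D3(BJ)/def2-SVP to B3LYP/6-31G(d)//B3LYP-D3(BJ)/def2-SVP, in electronic energy in the gas phase, moves the barrier, counted from the reactant at its lowest located minimum, by 0.4 kcal/mol: the two values count as about the same. The next single point keeps the basis set of the geometry's own level: going from B3LYP-D3(BJ)/def2-SVP to B3LYP/def2-SVP//B3LYP-D3(BJ)/def2-SVP, in electronic energy in the gas phase, moves the barrier, counted from the reactant at its lowest located minimum, by 0.8 kcal/mol: the two values count as about the same. A new name of method enters with the third single point: going from B3LYP-D3(BJ)/def2-SVP to M06-2X/6-31G(d)//B3LYP-D3(BJ)/def2-SVP, in electronic energy in the gas phase, moves the barrier, counted from the reactant at its lowest located minimum, by 0.2 kcal/mol: the two values count as about the same. The last single point differs in both parts of its name: going from B3LYP-D3(BJ)/def2-SVP to PBE0-D3(BJ)/def2-TZVP//B3LYP-D3(BJ)/def2-SVP, in electronic energy in the gas phase, lowers the barrier, counted from the reactant at its lowest located minimum, by 1.2 kcal/mol.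

Now the barriers themselves. For the passage of C9 from C5 to C2, the barrier in electronic energy above the reactant at its lowest located minimum in the gas phase, always with the saddle point and the minima on both sides as optimised at B3LYP-D3(BJ)/def2-SVP, comes to 29.8 kcal/mol at B3LYP-D3(BJ)/def2-SVP, 29.4 kcal/mol at B3LYP/6-31G(d), 29.0 kcal/mol at B3LYP/def2-SVP, 30.0 kcal/mol at M06-2X/6-31G(d) and 28.6 kcal/mol at PBE0-D3(BJ)/def2-TZVP.

What separates the two ends of the step at each level? The calculation gives the step a 0.7 kcal/mol reaction energy in electronic energy between the reactant and the product, each at its lowest located minimum at B3LYP-D3(BJ)/def2-SVP in the gas phase. Next stand a -0.6 kcal/mol reaction energy in electronic energy between the reactant and the product, each at its lowest located minimum at B3LYP/6-31G(d)//B3LYP-D3(BJ)/def2-SVP in the gas phase and a 0.0 kcal/mol reaction energy in electronic energy between the reactant and the product, each at its lowest located minimum at B3LYP/def2-SVP//B3LYP-D3(BJ)/def2-SVP in the gas phase. Last come a 0.6 kcal/mol reaction energy in electronic energy between the reactant and the product, each at its lowest located minimum at M06-2X/6-31G(d)//B3LYP-D3(BJ)/def2-SVP in the gas phase and a 0.4 kcal/mol reaction energy in electronic energy between the reactant and the product, each at its lowest located minimum at PBE0-D3(BJ)/def2-TZVP//B3LYP-D3(BJ)/def2-SVP in the gas phase.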